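The bonds to be made and broken in `C[C@:5](C#N)([C:9]#[CH:8])[OH:1]>>C[C:5](C#N)=[C:9]=[CH:8][OH:1]` are these: O1-C8 forms and C5-O1 breaks. What changes in this step is this: a carbon-oxygen bond forms, a carbon-oxygen bond breaks, a carbon-carbon single bond becomes a double bond and a carbon-carbon triple bond becomes a double bond; the class of this step holds steps that start from one molecule, taken from two public data sets and computed anew, that share one pattern of such changes with it. The class takes in which changing bonds share an atom and leaves out all else in a structure; in size the members go up to 8 non-hydrogen atoms.

The reactant is a tertiary propargylic alcohol and also a cyanohydrin, an open-chain molecule with no ring as drawn. C5 is its stereocentre and carries four different groups: a methyl group, a cyano group, the hydroxyl group through O1, and the ethynyl group through C9. Within the ethynyl group, C9 bears no further substituent and is triply bonded to the terminal carbon C8, which carries one hydrogen. The path from O1 to C8 in the reactant runs through C5 and C9. At the saddle point the reacting atoms O1, C5, C9 and C8 form a ring of four atoms. On the way to the product, C9-C8 drops to a double bond, and C5-C9 rises to a double bond. The product is an allenol, with C9 standing between two double bonds. C8 now bears the hydroxyl group beside its hydrogen, and C5 bears the methyl and cyano groups and is a stereocentre no longer.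

Electronic energies in the gas phase, barriers from the minimum at the reactant end of the path; both levels on geometries from B3LYP-D3(BJ)/def2-SVP. 64.3 kcal/mol at B3LYP-D3(BJ)/def2-SVP, 65.5 kcal/mol at ωB97M-V/def2-TZVP: this step's barrier moves by +1.2 kcal/mol between the two. Of its class 34 steps are computed alike: for them that move has a median of +0.1 kcal/mol, and eight of ten lie between -0.8 kcal/mol and +3.0 kcal/mol: this step lies inside that span. The class's median move is small, +0.1 kcal/mol, so it is the allowance that counts; what carries over to a next step computed alike is the barrier at B3LYP-D3(BJ)/def2-SVP plus the class's median, with an allowance of 2.9 kcal/mol, as an estimate of the barrier at ωB97M-V/def2-TZVP: the sum lay that near in eight of ten or more of the steps counted. Left as it stands, this step's 64.3 kcal/mol at B3LYP-D3(BJ)/def2-SVP lies 1.2 kcal/mol from its barrier at ωB97M-V/def2-TZVP; once the median is added the distance is 1.1 kcal/mol (the sum: 64.4 kcal/mol): within the allowance. This step is itself among the 34 steps counted.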